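`CCOC(=O)[C:2]1=[C:8](C(F)(F)F)[C@H:3]2CC[C@@H:1]1[C:4]2=[O:6]>>CCOC(=O)[C:2]1=[CH:1]CC[CH:3]=[C:8]1C(F)(F)F.[C-:4]#[O+:6]`

`CC(=O)OC[C:2]1=[C:8](C(F)(F)F)[C@H:3]2CC[C@@H:1]1[C:4]2=[O:6]>>CC(=O)OC[C:2]1=[CH:1]CC[CH:3]=[C:8]1C(F)(F)F.[C-:4]#[O+:6]`

Each of the two reactions drawn here, read from left to right, is a cheletropic loss of carbon monoxide from a cyclic ketone to a diene.

One swap between the two drawings, on C2: the ethoxycarbonyl member has an ester carbonyl carbon bonded straight to C2, with the ethoxy oxygen on that carbon, and the acetoxymethyl member has a methylene carbon there, carrying the oxygen of an acetate ester. Everything else is identical. Each reactant is a bicyclic ketone with C1 and C3 as bridgeheads. Three links join them: the carbonyl carbon C4 alone, with O6 on it; the alkene pair C2 and C8; and a chain of two methylene carbons. C8 carries a trifluoromethyl group in both members.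

The bond changes are the same for both reactions. Two bonds break, C3-C4 and C1-C4, and this frees C4 and O6 as carbon monoxide. C4-O6 is a double bond in the ketone and a triple bond in carbon monoxide. C8-C2 drops to a single bond, while C2-C1 and C3-C8 each rise to a double bond.

Position of the varied group: it stands on C2, an atom in two of those bonds that change order. C2 is directly bonded to C1, one of the two atoms that lose a bond to C4.

The products are carbon monoxide and a diene. The ring of the diene has six atoms, four of them alkene carbons, and it keeps the varied group and the trifluoromethyl group on neighbouring carbons.

Two barriers that lie 1.0 kcal/mol or less apart count as too close to call; the geometries come from the gas phase for both media; the two barriers have one kind of zero: the reactant at its lowest located minimum; all barriers here are electronic energies from one level, B3LYP-D3(BJ)/def2-SVP.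

In the gas phase the calculation gives 32.0 kcal/mol for the ethoxycarbonyl member and 34.8 kcal/mol for the acetoxymethyl member: the two lie 2.8 kcal/mol apart, and the ethoxycarbonyl member has the lower barrier.

In a conductor-like polarizable continuum model of toluene, the ethoxycarbonyl member has a barrier of 32.7 kcal/mol and the acetoxymethyl member one of 35.4 kcal/mol; the gap is 2.7 kcal/mol, and the lower barrier is the ethoxycarbonyl member's.

Going from the gas phase to the conductor-like model of toluene, the barrier of the ethoxycarbonyl member moves by +0.7 kcal/mol, that of the acetoxymethyl member by +0.6 kcal/mol; the gap between the two, counted as the acetoxymethyl member's barrier less the ethoxycarbonyl member's, changes from +2.8 kcal/mol to +2.7 kcal/mol, by 0.1 kcal/mol.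

For the 320 pairs counted in this class, which 264 reactions make up, the same change of medium moves a barrier by 1.1 kcal/mol in the median and a pair's gap by 0.1 kcal/mol, sizes without sign; eight of ten gaps move by 0.3 kcal/mol or less; among the 131 pairs with a called gap in the gas phase the order is the same in the conductor-like model of toluene for 122, the other way round for none and too close to call for 9; this pair is one of those counted.

If a further pair of this class is in question, carry the gap over from the gas phase to the conductor-like model of toluene unchanged and allow 0.3 kcal/mol, which covers eight cases of ten; a barrier by itself moves by 1.1 kcal/mol in the median, at least twice as far as a gap (0.1 kcal/mol); these numbers are on the change of medium alone, not on how true the continuum model is.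

This pair's own move of the gap, 0.1 kcal/mol, lies within the 0.3 kcal/mol of eight in ten; the order of the two holds, with the ethoxycarbonyl member the lower in the gas phase as in the conductor-like model of toluene.

How often such an estimate holds was counted on some computed cases of the class; for further cases it may hold less often.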